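`O=[C:3]1[CH2:6][CH:2]=[CH:8][C@H:9](C2CCCC2)[O:1]1`

Student: What happens to the loss of carbon dioxide from this six-membered ring when the group on C9 is changed from cyclopentyl to 3-cyanophenyl?

Tutor: Let us begin with what the drawings show. The two reactants are `O=[C:3]1[CH2:6][CH:2]=[CH:8][C@H:9](C2CCCC2)[O:1]1` and `N#Cc1cccc([C@H:9]2[CH:8]=[CH:2][CH2:6][C:3](=O)[O:1]2)c1`. Each has a six-membered ring made of O1, C3, C6, C2, C8 and C9, with a carbonyl group at C3 and a double bond between C2 and C8. In the reaction, C6-C3 breaks and C9-O1 breaks. Carbon dioxide leaves, carrying C3 and O1, and a diene remains. In that diene, C6-C2 rises to a double bond, C8-C9 rises to a double bond, and C2-C8 drops to a single bond, while in the carbon dioxide C3-O1 rises to a double bond.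

The changed group stands directly on C9, an atom that loses a bond. The cyclopentyl group joins C9 through a saturated carbon, and the 3-cyanophenyl group joins it through a ring carbon. The cyano group sits on that phenyl ring, away from the reacting atoms. C6 and C3 stand across the ring from C9 and carry the same atoms in both reactants.

That leaves some open questions. What happens to the barrier? How far has each breaking bond come at the transition state? What charge does C9 carry there? Where does the step end?

Take the barrier to begin with, and note that energies are given in electronic energy at ωB97M-V/def2-TZVP//B3LYP-D3(BJ)/def2-SVP in the gas phase, unless something else is named, and a barrier is counted from the reactant at its lowest located minimum. For this pair, from the cyclopentyl member to the 3-cyanophenyl member the barrier in electronic energy above the reactant at its lowest located minimum at ωB97M-V/def2-TZVP//B3LYP-D3(BJ)/def2-SVP in the gas phase goes down by 3.7 kcal/mol, from 49.7 kcal/mol to 46.0 kcal/mol.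

Now to the transition states, where bond orders are Wiberg bond orders in the IAO basis and charges are IAO charges, at B3LYP-D3(BJ)/def2-SVP. The group stands on C9, so the bond to start with is C9-O1, and then comes C6-C3. Which of these two has come further in each member? At the transition state of the cyclopentyl member, C6-C3 is less advanced than C9-O1, and C9-O1 is further along than C6-C3 at the transition state of the 3-cyanophenyl member.

Where along the path do these structures stand? In the calculation, the transition state is central in both members.

What about the lengths of the breaking bonds and the charges on the other ring atoms? The two members are about the same in the C6-C3 distance, the C9-O1 distance, the charge on C6, the charge on O1 and the charge on C3, all at the transition state.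

The atom that carries the group comes next. The charge on C9 at the transition state of the 3-cyanophenyl member, 0.04 e, is more negative than that at the transition state of the cyclopentyl member, 0.07 e.

And where does the step end, with carbon dioxide and the diene apart? For the two reactions, the reaction energy in electronic energy between the separate, relaxed molecules of the two sides at ωB97M-V/def2-TZVP//B3LYP-D3(BJ)/def2-SVP in the gas phase for the cyclopentyl member, 4.9 kcal/mol, is higher than that for the 3-cyanophenyl member, 0.5 kcal/mol.

Finally, hold the barrier gap from above beside this comparison: the barrier in electronic energy above the reactant at its lowest located minimum at B3LYP-D3(BJ)/def2-SVP in the gas phase for the 3-cyanophenyl member, 38.3 kcal/mol, is lower than that for the cyclopentyl member, 43.4 kcal/mol.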